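The drawing has two molecules on the left: `C(Cc1c(O)c2cc(c[n:4]c2n(-c2ccccc2)c1=O)OC)CC.[CH3:8][Cl:5]>>c12c([n+:4]([CH3:8])cc(OC)c2)n(-c2ccccc2)c(=O)c(c1O)CCCC.[Cl-:5]`. N4 is the ring nitrogen, and in the reactant it carries no substituent. One neighbour of N4 is a ring carbon bearing only hydrogen, and the next carbon round carries the methoxy group. The other neighbour is a ring-fusion carbon, which also holds the nitrogen bearing the phenyl group. The butyl group, the hydroxyl group and the ring carbonyl sit on the other ring. C8 carries three hydrogens and Cl5. In the product N4 bears the methyl group and a positive charge, and Cl5 is chloride. As drawn, the step is a displacement of halide from an alkyl halide by the ring nitrogen of a pyridine-type ring. N4-C8 forms and C8-Cl5 breaks.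

What does this step cost? How does that number depend on the kind of energy quoted, and on where the count begins?

To put numbers on it, the scale is gas-phase electronic energy, from the separate molecules, unless noted. OrbMol v2 (a neural network potential) gave both energies and geometries. This step has a 36.8 kcal/mol barrier, in electronic energy, above the separate molecules. The barrier is that of one initial conformer.

The treatment of low modes after Grimme places each vibration's entropy between that of a harmonic oscillator and that of a free rotor, the softer vibrations lying closer to the rotor, while zero-point energy and enthalpy stay harmonic. On the scale of free energy (low modes after Grimme, at 298 K and 1 atm), the barrier counted from the isolated molecules lies 13.0 kcal/mol higher than in electronic energy. With that, the step carries a 49.8 kcal/mol barrier, in free energy, above the isolated molecules.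

From where is the count made? The two partners can also be taken as the pair they form. The same saddle point then carries a 41.9 kcal/mol barrier, in electronic energy, above the complex of both partners. From the complex of both partners the electronic barrier is 5.1 kcal/mol higher than from the separate molecules. Beside it stands a 44.1 kcal/mol barrier, in free energy, above the two partners' complex. The potential imitates ωB97M-V/def2-TZVPD.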